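The case pairs `[O-][N+]#CBr`, written with labels as `Br[C:1]#[N+:8][O-:6]`, with the cyclic enone `COC1=CCCC1=O`, written with labels as `CO[C:9]1=[CH:3]CCC1=O`. In the first partner the three reacting atoms stand in a row. C1 carries the bromine and is drawn with a triple bond to N8, N8 bears the formal positive charge, and O6 at the end bears the formal negative charge. In the second partner the double bond C3-C9 lies inside a five-membered carbocycle. C9 holds the methoxy group and is also bonded to the carbonyl carbon of the ring, whereas C3 carries a hydrogen and a ring methylene group. The product `CO[C@@]12ON=C(Br)[C@@H]1CCC2=O` is bicyclic.

Two new bonds are drawn. C1-C3 forms between the brominated carbon and the hydrogen-bearing alkene carbon. O6-C9 forms between the terminal oxygen and the methoxy-bearing carbon. As drawn, C3-C9 drops to a single bond, and the triple bond of the first partner is a double bond in the product. At the transition state the reacting atoms C1, N8, O6, C9 and C3 form a ring of five atoms.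

The structures leave several points open. Where on the path does the transition state lie? How high is the barrier? Do the two new bonds change as a pair, or in sequence?

Two conventions come ahead of the numbers: the bond orders are of Wiberg's kind, in the IAO basis and the charges are IAO charges. As to energies, what follows is electronic energy at B3LYP-D3(BJ)/def2-SVP in the gas phase wherever nothing else is named, with each barrier counted from the complex of the two partners.

The path is followed from the reactant end, and the quantities to watch are the two contacts that turn into the new bonds. In the calculation, 3% into the stretch of the path in which the bonds change, the electronic energy at B3LYP-D3(BJ)/def2-SVP in the gas phase stands at 5.4 kcal/mol above the complex of the two partners; C1-C3 is 2.50 Å long (bond order 0.09), O6-C9 is 2.78 Å long (0.04).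

The next matter is the position of the saddle point on this stretch. On that scale, the transition state lies at 17% of the stretch of the path in which the bonds change. The computed profile has a barrier in electronic energy above the complex of the two partners at B3LYP-D3(BJ)/def2-SVP in the gas phase that comes to 7.3 kcal/mol. Single-point energies on the same geometries give a barrier in electronic energy above the complex of the two partners at ωB97M-V/def2-TZVP//B3LYP-D3(BJ)/def2-SVP in the gas phase that comes to 11.5 kcal/mol.

Beyond the saddle point the same two contacts are the ones to inspect, each with its length and its bond order. There, 25% into the stretch of the path in which the bonds change, the electronic energy at B3LYP-D3(BJ)/def2-SVP in the gas phase stands at 6.4 kcal/mol above the complex of the two partners; C1-C3 is 2.12 Å long (bond order 0.38), O6-C9 is 2.60 Å long (0.14).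

What remains is the sequence of the two bond formations over the whole stretch. Followed through to the product end, along the path C1-C3 changes before O6-C9.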